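`[O:6]=[N:2][NH2:1].O=C[NH2:8]`

Question: how does formamide add its N8-H8 bond across the nitroso group of the nitrosamine, and where along the path does the energy peak?

The reaction is `[O:6]=[N:2][NH2:1].O=C[NH2:8]>>O=C[NH:8][N:2]([OH:6])[NH2:1]`. Start with what the drawings show. In `[O:6]=[N:2][NH2:1]`, N2 is doubly bonded to O6 and carries the amino nitrogen N1. In `O=C[NH2:8]`, N8 sits next to a carbonyl group and bears H8. In the product `O=C[NH:8][N:2]([OH:6])[NH2:1]`, N8 is joined to N2, and the former H8 sits on O6. So N2-N8 forms, O6-H8 forms, N8-H8 breaks, and N2-O6 drops to a single bond. The atoms N2, O6, H8 and N8 make a ring of four at the transition state, and N1 lies outside it.

What would one expect from these structures alone? The forecaster reasoned that a hydrogen passed across so small a ring should be costly. It thought the nitrogen of the amide a poor nucleophile because its lone pair is shared with the carbonyl group. The forecaster argued that the amino group on N2 should push electron density into the nitroso group and so dull its appetite for a nucleophile. It reasoned that the basicity of O6 should help somewhat, and on this balance it guessed its barrier. For the timing, the forecaster expected the contact N2-N8 to develop first, with the cleavage of N8-H8 expected to wait until the two nitrogens had come close, because the hydrogen shift was thought to restore neutrality once the dative bond had begun. The forecaster judged that the transition state should be central, since bond formation would have to proceed some way before the hydrogen could move. With no stable intermediate expected, the path should run in one stage.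

Now follow the path itself. Two conventions are needed: the bond orders are of Wiberg's kind, in the IAO basis, and energies are given in electronic energy at B3LYP-D3(BJ)/def2-SVP in the gas phase, unless something else is named, and a barrier is counted from the complex of the two partners.

Where is the top of the path, and where does the hydrogen stand there? Look at H8 between N8 and O6, and at the gap between the two nitrogens: 29% into the stretch of the path in which the bonds change, the electronic energy at B3LYP-D3(BJ)/def2-SVP in the gas phase stands at 55.9 kcal/mol above the complex of the two partners; N2-N8 is 2.16 Å long (bond order 0.35), O6-H8 is 1.03 Å long (0.65), N8-H8 is 1.70 Å long (0.19). As to the place of the summit, the transition state lies at 29% of the stretch of the path in which the bonds change. The calculation gives the step a barrier in electronic energy above the complex of the two partners at B3LYP-D3(BJ)/def2-SVP in the gas phase that comes to 55.9 kcal/mol; a single-point refinement on the same geometry yields a barrier in electronic energy above the complex of the two partners at ωB97M-V/def2-TZVP//B3LYP-D3(BJ)/def2-SVP in the gas phase that comes to 62.0 kcal/mol. Against that height, the blind forecast of 40.0 kcal/mol for the barrier in electronic energy above the complex of the two partners at B3LYP-D3(BJ)/def2-SVP in the gas phase came out 15.9 kcal/mol too low.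

Which bond moves when? For the hydrogen, N8-H8 is half changed at 18% of the stretch of the path in which the bonds change, and along the path N8-H8 and O6-H8 change together. For the two nitrogens, N2-N8 is half changed at 52% of the stretch of the path in which the bonds change. On the sequence, the blind forecast that N2-N8 would change before N8-H8 along the path does not hold: along the path N2-N8 lags behind N8-H8. The forecast that the transition state would be central does not hold: judged by how far the bond changes have come, the transition state is late.

What remains to watch beyond the summit is the distance between N2 and N8, with H8 resting on O6. Look at these atoms once again: 100% into the stretch of the path in which the bonds change, the electronic energy at B3LYP-D3(BJ)/def2-SVP in the gas phase stands at 41.7 kcal/mol above the complex of the two partners; N2-N8 is 1.56 Å long (bond order 0.87), O6-H8 is 0.97 Å long (0.84), N8-H8 is 2.34 Å long (0.01). As to the number of stages, the blind forecast that the path would run in one stage holds: along the path the bonds change in one stage.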